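We start where the forecaster started, with nothing on the board but the drawing: `C[C:5](C)(/[CH:8]=[CH:2]/c1ncco1)[O:4][C:1]#[N:6]>>C[C:5](C)=[CH:8][C@H:2](c1ncco1)[N:6]=[C:1]=[O:4]`. As drawn, from left to right, this step is a [3,3]-sigmatropic rearrangement of an allylic cyanate or thiocyanate to an isocyanate or isothiocyanate. The forecaster thought of a concerted path through a cyclic transition state.

Let us read the drawing slowly. On the left, O4 is bonded to C1 and to the tertiary carbon C5, which carries two methyl groups. C1 is joined to N6 by a triple bond. C5 is bonded to C8, C8 is joined to C2 by a double bond, and C2 carries the oxazole ring. On the right, N6-C2 forms and O4-C5 breaks. C5-C8 rises to a double bond and C8-C2 drops to a single bond. The nitrogen now stands in a chain of nitrogen, carbon and oxygen joined by double bonds.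

What height and what shape should we draw from this alone? The forecaster reasoned that steps of this type should be facile. The forecaster expected the bond to the tertiary carbon to give way readily. The forecaster argued that the oxazole on C2 would ease bond formation there by stabilising partial positive or radical character. Both features should push the barrier toward the lower end of the range assumed for this type of step. The forecaster reasoned that the cumulated isocyanate would be strongly stabilised and the step quite exothermic. The forecaster concluded that so exothermic a shift should pass through an early transition state. The forecaster pictured O4-C5 as modestly stretched at that point. The forecaster expected N6-C2 to be still long, with bond breaking more advanced than bond making.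

Now to the calculation. The optimised saddle point carries a single imaginary frequency of 169i cm-1, and its reacting atoms form a ring of six atoms. Within that motion, of the stretching of the two forming and breaking bonds in the imaginary mode, O4-C5 makes up 65%.

How high is the climb to that point? The setting, unless another is named: electronic energy, ωB97M-V/def2-TZVP//B3LYP-D3(BJ)/def2-SVP, the gas phase, with a barrier measured from the minimum at the reactant end of the path. One set of structures, the saddle point and the minima on both sides as optimised at B3LYP-D3(BJ)/def2-SVP, gives a barrier in electronic energy above the minimum at the reactant end of the path in the gas phase of 9.4 kcal/mol at B3LYP-D3(BJ)/def2-SVP, 9.0 kcal/mol at B3LYP-D3(BJ)/6-31G(d), 20.3 kcal/mol at M06-2X/6-31G(d), 18.5 kcal/mol at M06-2X/def2-TZVP and 16.3 kcal/mol at ωB97M-V/def2-TZVP. The blind forecast of 20.0 kcal/mol for the barrier in electronic energy above the minimum at the reactant end of the path at ωB97M-V/def2-TZVP//B3LYP-D3(BJ)/def2-SVP in the gas phase came out 3.7 kcal/mol too high. For the whole step, the calculation gives a -18.6 kcal/mol reaction energy between the minima at the two ends of the path, in electronic energy at ωB97M-V/def2-TZVP//B3LYP-D3(BJ)/def2-SVP in the gas phase.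

Next we take the two bonds that change as drawn, one at a time. The bond that breaks enters the path with an O4-C5 distance of 1.51 Å at the reactant end of the path, and the transition state has an O4-C5 distance of 2.14 Å at the transition state. The forecast of 2.00 Å for O4-C5 came out 0.14 Å too short, which counts as a hit. The new bond on the other side of the ring settles at an N6-C2 distance of 1.46 Å at the product end of the path, and the transition state has an N6-C2 distance of 2.59 Å at the transition state. For this forming bond, the forecast of 2.30 Å for N6-C2 came out 0.29 Å too short.

We turn from distances to the electrons. Bond orders are Wiberg bond orders in the IAO basis and charges are IAO charges, at B3LYP-D3(BJ)/def2-SVP. The two bonds in question come out with a bond order of 0.12 for N6-C2 at the transition state and a bond order of 0.25 for O4-C5. Around C1 we find a bond order of 1.51 for C1-O4 and a bond order of 2.40 for N6-C1. Along the three-carbon chain we find a bond order of 1.34 for C5-C8 and a bond order of 1.52 for C8-C2. On the oxygen we read a charge of -0.31 e on O4 at the reactant end of the path, and then a charge of -0.43 e on O4 at the transition state. On the nitrogen we read a charge of -0.33 e on N6 at the reactant end of the path, and then a charge of -0.43 e on N6 at the transition state.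

How far has each bond come? O4-C5 stands at 69% of its change in bond order, and N6-C2 stands at 12% of its change in bond order. Along the path O4-C5 changes before N6-C2. The step carries a synchronicity of 0.31 at the transition state. On average the two forming and breaking bonds stand at 41% of their change in bond order at the transition state. On the look of the transition state, the blind forecast that the transition state would be early does not hold: the transition state is central.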